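Before any number, read the drawing: `C/[N:5]=[N+:2](\C)[N-:4]c1ccc(Br)cc1.Br[C:1]#[CH:3]>>C[N:5]1[N:2](C)[N:4](c2ccc(Br)cc2)[CH:3]=[C:1]1Br`. N4 carries the formal negative charge and the 4-bromophenyl group, N2 carries the formal positive charge and a methyl group, and N5 carries a methyl group. The alkyne, `[CH:3]#[C:1]Br`, has bromine on C1 and hydrogen on C3. Two bonds form, N5-C1 and N4-C3, and a ring of five atoms closes. The one thing changed between the two reactions is the group on N4: 4-bromophenyl in the drawing, trifluoroacetyl in `C/N=[N+](\C)[N-]C(=O)C(F)(F)F`. The change sits directly on a reacting atom, not further off.

From the structures, the forecaster reasoned that the step would depend on how readily the dipole could give up electron density to the alkyne. The forecaster expected the 4-bromophenyl group to leave the charge on N4 fairly available. The forecaster expected the trifluoroacetyl group to pull that charge into the carbonyl and leave a much less nucleophilic dipole. That dipole should be much better stabilised before reaction, and breaking its conjugation should cost energy at the transition state. The forecaster thought the lowered filled orbital would interact less well with the alkyne. The forecaster judged that added electrophilicity would be of small help, since the alkyne was thought to be a poor donor. The forecaster concluded that the 4-bromophenyl member would have the lower barrier, and it guessed a size for the gap.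

Unless something else is named, an energy here is an electronic energy at ωB97M-V/def2-TZVP on geometries from B3LYP-D3(BJ)/def2-SVP in the gas phase, and a barrier is counted from the separated molecules. The blind forecast that the 4-bromophenyl member would have the lower barrier does not hold: the barrier in electronic energy above the separated molecules at ωB97M-V/def2-TZVP//B3LYP-D3(BJ)/def2-SVP in the gas phase for the 4-bromophenyl member, 15.1 kcal/mol, is higher than that for the trifluoroacetyl member, 11.9 kcal/mol. From one member to the other, the barrier in electronic energy above the separated molecules at ωB97M-V/def2-TZVP//B3LYP-D3(BJ)/def2-SVP in the gas phase of the 4-bromophenyl member lies 3.2 kcal/mol above that of the trifluoroacetyl member. The blind forecast of 3.0 kcal/mol for the gap by which the 4-bromophenyl member would lie below the other, both barriers taken in electronic energy above the separated molecules at ωB97M-V/def2-TZVP//B3LYP-D3(BJ)/def2-SVP in the gas phase, came out 6.2 kcal/mol too large. A second pair of barriers comes from the geometry calculation itself: the barrier in electronic energy above the separated molecules at B3LYP-D3(BJ)/def2-SVP in the gas phase for the trifluoroacetyl member, 5.9 kcal/mol, is lower than that for the 4-bromophenyl member, 11.3 kcal/mol.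

Now the two transition states, bond by bond. By bond order is meant the Wiberg bond order in the IAO basis, by charge the IAO charge, at B3LYP-D3(BJ)/def2-SVP. The transition state is early in both members. The changed group stands on N4, and the bond to ask about is N4-C3, set beside N5-C1 at the opposite end of the dipole. At the transition state of the trifluoroacetyl member, N4-C3 and N5-C1 are about equally far along, and N5-C1 and N4-C3 are about equally far along at the transition state of the 4-bromophenyl member. The two members are about the same in the mean share of their change in bond order that the two forming bonds have made, the charge on N4, the charge on C1 and the synchronicity, all at the transition state.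

The step ends at the closed ring, `CN1C(Br)=CN(c2ccc(Br)cc2)N1C` for the 4-bromophenyl member and `CN1C(Br)=CN(C(=O)C(F)(F)F)N1C` for the trifluoroacetyl member. For these products, the reaction energy in electronic energy between the separate, relaxed molecules of the two sides at ωB97M-V/def2-TZVP//B3LYP-D3(BJ)/def2-SVP in the gas phase for the trifluoroacetyl member, -66.3 kcal/mol, is lower than that for the 4-bromophenyl member, -61.9 kcal/mol.

Back at the transition state, the charges on two reacting atoms come next. For the nitrogen that bonds to C1, the charge on N5 at the transition state of the 4-bromophenyl member, -0.22 e, is more negative than that at the transition state of the trifluoroacetyl member, -0.19 e. For the alkyne carbon that bonds to N4, the charge on C3 at the transition state of the 4-bromophenyl member, -0.22 e, is more negative than that at the transition state of the trifluoroacetyl member, -0.18 e.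

Does the barrier go along with the charge on C3?

In this pair the lower barrier in electronic energy above the separated molecules at ωB97M-V/def2-TZVP//B3LYP-D3(BJ)/def2-SVP in the gas phase goes with the less negative charge on C3 at the transition state.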